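Question: in the step `C[C:3]1=[N:8][O:2][C:1](O)([CH3:5])C1>>C[C:3]1([CH3:5])C[C-:1](O)[O+:2]=[N:8]1`, how long are the two changing carbon-carbon bonds at the transition state, where on the path does the saddle point lie, and how high is the barrier?

The forecaster could see the two drawn structures, the bonds that change, and the method and medium that were to be used. It could see no energy, no distance and no bond order. The reactant `C[C:3]1=[N:8][O:2][C:1]([CH3:5])(O)C1` is a five-membered ring. In it C1 carries a hydroxyl group and the methyl carbon C5 and is bonded to the ring oxygen O2. C3 carries a methyl group of its own and is doubly bonded to the ring nitrogen N8. A methylene group joins C1 and C3. In the step C1-C5 breaks and C5-C3 forms, which leaves C3 with two methyl groups. The product `C[C:3]1([CH3:5])C[C-:1](O)[O+:2]=[N:8]1` is drawn with a formal negative charge on C1 and a formal positive charge on O2.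

From these structures the forecaster reasoned that a methyl shift of this kind would be easy only toward a cationic receiving carbon. To the forecaster the neutral C3 offered no such help. The forecaster mistakenly thought that C1 would have only the neighbouring ring oxygen, which would itself become positive, to steady its negative charge; in fact C1 also bears the hydroxyl oxygen, and the charge can spread onto N8. The forecaster concluded that the product should be a high-energy species with separated charges. The forecaster inferred that the saddle point should look like the product and lie late. The forecaster pictured a bridged arrangement, with C5 expected to be closer to C3 than to C1. On the barrier, the forecaster argued that the step would have to pay for a whole carbon-carbon single bond, that the partial new bond would repay little of it, and that the separation of charge in a small ring would add to the cost.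

Now the calculation. It finds a saddle point whose reacting atoms form a ring of four atoms, with a single imaginary frequency of 544i cm-1, and the path has a single stage. For the forming bond the calculation gives a C5-C3 distance of 2.08 Å at the transition state, against a C5-C3 distance of 1.55 Å at the product end of the path. On this length: the blind forecast of 2.05 Å for C5-C3 at the transition state was 0.03 Å too short, which counts as a hit. For the breaking bond the calculation gives a C1-C5 distance of 2.37 Å, against a C1-C5 distance of 1.52 Å at the reactant end of the path. On this length: the blind forecast of 2.25 Å for C1-C5 at the transition state was 0.12 Å too short, which counts as a hit.

The next question is how far the bonding has changed at that geometry. A convention is needed here: by bond order is meant the Wiberg bond order in the IAO basis, by charge the IAO charge, at B3LYP-D3(BJ)/def2-SVP. The calculation gives C5-C3 with a bond order of 0.48 at the transition state and C1-C5 with a bond order of 0.29. Set against the two ends of the path, C5-C3 has covered 50% of the way to its product bond order, and C1-C5 has covered 71% of the way to its product bond order. As an average, the two forming and breaking bonds have made 60% of their change in bond order on average. On the place of the saddle point along the path: the blind forecast that the transition state would be late holds: the saddle point is late.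

The migrating carbon can also be followed by its charge. The calculation gives a charge of -0.40 e on C5 at the reactant end of the path and a charge of -0.53 e on C5 at the transition state.

What remains is the energy. As the convention, energies are given in electronic energy at ωB97M-V/def2-TZVP//B3LYP-D3(BJ)/def2-SVP in the gas phase, unless something else is named, and a barrier is counted from the minimum at the reactant end of the path. Between its two ends the calculation gives the step a reaction energy in electronic energy between the minima at the two ends of the path at ωB97M-V/def2-TZVP//B3LYP-D3(BJ)/def2-SVP in the gas phase that comes to 53.7 kcal/mol. For the climb to the saddle point the calculation gives an 84.9 kcal/mol barrier in electronic energy above the minimum at the reactant end of the path at ωB97M-V/def2-TZVP//B3LYP-D3(BJ)/def2-SVP in the gas phase. On the barrier: the blind forecast of 58.0 kcal/mol for the barrier in electronic energy above the minimum at the reactant end of the path at ωB97M-V/def2-TZVP//B3LYP-D3(BJ)/def2-SVP in the gas phase was 26.9 kcal/mol too low.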